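The question is what barrier this ring closure has at two levels of theory, where that step stands among the steps of its class, and what allowance a next step of the class calls for.

In `CCC[C:5]#[N+:6][N-:9]/[C:2](OC)=[N:8]/C>>CCC[c:5]1[n:6][n:9][c:2](OC)[n:8]1C`, a propyl group sits on C5, a methyl group on N8 and a methoxy group on C2.

As drawn, from left to right, this step is a ring closure of an N-imidoyl nitrile imine to a 4H-1,2,4-triazole.

The reactant is an open chain running C5, N6, N9, C2, N8. C5 is joined to N6 by a triple bond, N6 carries the formal positive charge and N9 the formal negative charge. N9 is singly bonded to C2, and C2 is doubly bonded to N8. The atoms that meet are the chain ends, C5 and N8. The new bond is C5-N8, and it closes a five-membered ring of C5, N6, N9, C2 and N8. In the product as drawn, C5-N6 drops to a double bond, N9-C2 rises to a double bond, C2-N8 drops to a single bond, and both formal charges are gone. N8 now bears its methyl group between two ring carbons.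

The geometries come from B3LYP-D3(BJ)/def2-SVP; the barriers, electronic energies in the gas phase, count from the reactant at its lowest located minimum.

This step's barrier is 7.9 kcal/mol at B3LYP/def2-SVP and 6.9 kcal/mol at B3LYP-D3(BJ)/def2-SVP: it moves by -1.0 kcal/mol.

The moves of 65 steps computed alike in its class have the median -1.5 kcal/mol; eight of ten are found in the span from -1.7 kcal/mol to -1.1 kcal/mol: this step lies over the upper end of that span.

Take what B3LYP/def2-SVP gives for the barrier of a next step computed alike, add the class's median, and the result estimates the B3LYP-D3(BJ)/def2-SVP barrier within an allowance of 0.4 kcal/mol: of the steps counted, eight of ten or more bear that out.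

With no median added, this step's two barriers, 7.9 kcal/mol and 6.9 kcal/mol, are 1.0 kcal/mol apart; adding the median gives 6.4 kcal/mol and leaves 0.5 kcal/mol: outside the allowance.

This step belongs to the 65 steps counted.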